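`N#CC[N+:10](=[CH2:1])[CH-:5][C:9]1=[C:2]([CH3:8])CCCC1>>N#CC[N:10]([CH3:1])/[CH:5]=[C:9]1/CCCC[C:2]1=[CH2:8]`

`FC(F)[N+:10](=[CH2:1])[CH-:5][C:9]1=[C:2]([CH3:8])CCCC1>>FC(F)[N:10]([CH3:1])/[CH:5]=[C:9]1/CCCC[C:2]1=[CH2:8]`

Taken from left to right as drawn, each of the two reactions is a [1,6] shift of hydrogen from a methyl group, cis to the dipole on the far carbon of the vinyl group, to the methylene end of a vinyl azomethine ylide, giving an N-methyl-1-aminodiene.

The cyanomethyl member and the difluoromethyl member share the same six-membered carbon ring and the same chain of atoms on it. On the left-hand side of each stands the ylide. N10 is double-bonded to the methylene carbon C1 and carries the formal positive charge, while its neighbour C5 carries the formal negative charge. C5 is joined to the ring carbon C9, C9 is double-bonded to the ring carbon C2, and C2 bears the methyl carbon C8 with its hydrogen H8. On the right-hand side of each stands the aminodiene, with no formal charges. The right-hand side has a bond that the left-hand side has not: H8-C1 forms, and H8-C8 breaks. N10-C1 drops to a single bond, and so does C2-C9. C9-C5 rises to a double bond, and so does C8-C2, which makes C8 a methylene end on the ring. The one group that is changed stands on N10, on both sides: the cyanomethyl group in the cyanomethyl member, the difluoromethyl group in the difluoromethyl member. N10 is an atom whose bond to C1 changes, so the group sits directly on such an atom.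

Lower means more negative or less positive, and a lower member is named only where the two differ by more than 1.0 kcal/mol; structures are not part of the comparison: reactants and products are those of B3LYP-D3(BJ)/def2-SVP, and so are the harmonic frequencies; the reaction energies compared come from the single level B3LYP-D3(BJ)/def2-SVP, for the gas phase; either member's reaction energy is a difference between the reactant and the product, each at its lowest located minimum: right-hand side less left-hand side; free energy is meant at 298.15 K, with each molecule as an ideal gas at 1 atm.

The cyanomethyl member has a reaction energy of -25.5 kcal/mol in electronic energy, the difluoromethyl member one of -30.4 kcal/mol; the difference comes to 4.9 kcal/mol, and the lower value belongs to the difluoromethyl member.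

Taken in free energy, the reaction energy is -24.1 kcal/mol in the cyanomethyl member's case and -29.3 kcal/mol in the difluoromethyl member's; the two differ by 5.2 kcal/mol, with the difluoromethyl member the lower.

Run the difluoromethyl member's reaction forwards and the cyanomethyl member's backwards, on paper: the energy of that exchange is the difluoromethyl member's reaction energy less the cyanomethyl member's.

The shifts from electronic energy to free energy are +1.4 kcal/mol (the cyanomethyl member) and +1.1 kcal/mol (the difluoromethyl member); with its sign, the difference is -4.9 kcal/mol before and -5.2 kcal/mol after the change, 0.3 kcal/mol apart.

From 63 reactions of this class 58 pairs were formed and counted: 0.4 kcal/mol is the median size of a difference's change, 1.4 kcal/mol that of a reaction energy's shift; in eight pairs out of ten the change is 1.4 kcal/mol or less; for the 51 pairs that can be ranked in electronic energy, the ranking in free energy is the same in 48, reversed in none and too close to call in 3; the pairs counted for the class include this pair.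

On a further pair from this class, the difference in electronic energy is kept as the estimate in free energy, with 1.4 kcal/mol either way covering eight cases out of ten; of the 51 ranked pairs the ranking survives in 48; one reaction energy alone shifts by 1.4 kcal/mol in the median, at least double the 0.4 kcal/mol of a difference; the 1.4 kcal/mol reflects how the differences scatter, not how accurate the harmonic treatment is.

Carried over unchanged, this pair's difference would be off by 0.3 kcal/mol, within the 1.4 kcal/mol allowed; the difluoromethyl member stays the lower member, in electronic energy and in free energy.

How often such an estimate holds was counted on some computed cases of the class; for further cases it may hold less often.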